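On seeing `C/[N:9]=[N+:2](\C)[N-:8]C(=O)C(F)(F)F.C/[CH:4]=[CH:6]/[N+](=O)[O-]>>C[N:9]1[N:2](C)[N:8](C(=O)C(F)(F)F)[C@@H:6]([N+](=O)[O-])[C@@H:4]1C` the forecaster thought that the two ends of the nitrogen chain were unlike. As drawn, from left to right, this step is a 1,3-dipolar cycloaddition of an azimine to an alkene. Partner A is `C/[N:9]=[N+:2](\C)[N-:8]C(=O)C(F)(F)F`, which bears N2, N8 and N9, and partner B is `C/[CH:4]=[CH:6]/[N+](=O)[O-]`, which bears C4 and C6.

Partner A carries a methyl group on N9, a methyl group on N2 and a trifluoroacetyl group on N8. Partner B carries a methyl group on C4 and a nitro group on C6. Two bonds form, N9-C4 and N8-C6. N9-N2 drops to a single bond, and C4-C6 drops to a single bond. The drawn product holds a five-membered ring of three nitrogens and two carbons.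

The forecaster reasoned that the trifluoroacetyl group would pull the lone-pair density of N8 into its carbonyl. That should leave N8 the poorer nucleophilic end of the dipole, and N9 with its lone methyl group should be the richer end. The nitro group was thought to make C6 the carbon that takes up negative charge. The forecaster concluded that the electrophilic site would be C4. The main contact should then be N9 attacking C4, and N9-C4 should be the short one of the pair at the transition state. The forecaster expected N8-C6 to stay long, since it judged both of its atoms electron-poor. The forecaster argued that both partners would be reactive. It reasoned that the acyl group on N8 would damp the dipole and that the complex would already be stabilised, and it guessed a figure for the barrier above that complex. The forecaster pictured one bond advanced, the other just begun and the ring still unlike the product. It judged the transition state to be central.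

Now to the structure itself. The calculation locates a saddle point with a single imaginary frequency of 429i cm-1, and along the path the bonds change in one stage. The first length to look at belongs to the bond from the methyl-bearing nitrogen, and the optimised structure has N9-C4 measuring 1.94 Å at the transition state. The forecast of 2.05 Å for N9-C4 came out 0.11 Å too long, which counts as a hit. The other new bond comes next: the saddle point shows N8-C6 measuring 2.17 Å. The forecast of 2.45 Å for N8-C6 came out 0.28 Å too long. For scale, the calculation has N9-C4 measuring 1.46 Å at the product end of the path and N8-C6 measuring 1.43 Å.

By bond order is meant the Wiberg bond order in the IAO basis, by charge the IAO charge, at B3LYP-D3(BJ)/def2-SVP. With that settled, the saddle point carries N9-C4 with a bond order of 0.50 at the transition state and N8-C6 with a bond order of 0.33. The two drawn double bonds appear as N9-N2 with a bond order of 1.27 and C4-C6 with a bond order of 1.35. N9-C4 stands at 51% of its change in bond order, and N8-C6 stands at 32% of its change in bond order. Of the stretching of the two forming bonds in the imaginary mode, N9-C4 makes up 85%, and of the stretching of the two forming bonds in the imaginary mode, N8-C6 makes up 15%. On average the two forming bonds stand at 42% of their change in bond order at the transition state, alongside a synchronicity of 0.77 at the transition state. The look of the whole saddle point comes next. The blind forecast that the transition state would be central holds: the saddle point is central. As for charge across the pair, the saddle point has a net charge of -0.01 e on partner A at the transition state and a net charge of 0.01 e on partner B at the transition state.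

Turning to energies, energies are given in enthalpy at ωB97M-V/def2-TZVP//B3LYP-D3(BJ)/def2-SVP in the gas phase, unless something else is named, and a barrier is counted from the complex of the two partners. The transition state computed for this step is the exo one. For the frontier orbitals of the two molecules, the gap from the HOMO of partner A to the LUMO of partner B at B3LYP-D3(BJ)/def2-SVP, 4.7 eV, is smaller than the gap from the HOMO of partner B to the LUMO of partner A at B3LYP-D3(BJ)/def2-SVP, 5.2 eV. Next comes the cost of reshaping the partners. The 10.6 kcal/mol of electronic energy to distort partner A, the 15.1 kcal/mol of electronic energy to distort partner B and the electronic interaction energy of -16.7 kcal/mol between them add up to the barrier of 9.0 kcal/mol in electronic energy above the separated molecules at B3LYP-D3(BJ)/def2-SVP in the gas phase. The step as a whole has a reaction energy in enthalpy between the minima at the two ends of the path at ωB97M-V/def2-TZVP//B3LYP-D3(BJ)/def2-SVP in the gas phase that comes to -20.3 kcal/mol. The climb from the complex remains, and the calculation gives a 29.9 kcal/mol barrier in enthalpy above the complex of the two partners at ωB97M-V/def2-TZVP//B3LYP-D3(BJ)/def2-SVP in the gas phase. The blind forecast of 14.0 kcal/mol for the barrier in enthalpy above the complex of the two partners at ωB97M-V/def2-TZVP//B3LYP-D3(BJ)/def2-SVP in the gas phase came out 15.9 kcal/mol too low.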